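What does a four-membered ring of reacting atoms promise? On seeing `[H]/N=[C:1](/C)[O:8][CH2:3][CH:4]=C` the forecaster thought of a four-centre fragmentation. The forecaster reasoned that an exchange of bonds around so small a ring, without a cyclic array of six electrons, should be disfavoured by orbital topology. It reasoned that nothing in the molecule would ease this. In the forecaster's view C4 would have to bond to a trigonal C1 while keeping its own double bond. The forecaster judged that the imino nitrogen and the methyl group would be spectators, and that conjugation in one product and the new carbonyl group in the other would do little for the transition state. A high barrier was therefore expected.

What did it expect of the geometry? The forecaster pictured a tight four-centre arrangement. It reasoned that C3-C4 should be stretched somewhat past its midpoint, and that C1-C4 should be somewhat longer than that since bond formation was thought to come a little later. With both partial bonds near their midpoints, the forecaster concluded that the transition state would be central.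

What do the drawn structures themselves say? In the reactant O8 joins C1 to C3, and C3 is bonded to C4. In the products, `[O:8]=[CH2:3]` and `[H]/N=[C:1](/C)[CH:4]=C`, C1-O8 breaks, C3-C4 breaks and C1-C4 forms, while C3-O8 rises to a double bond. The ring at the transition state holds four atoms: C1, O8, C3 and C4.

The RGD1 data set gives the saddle point and the energies: electronic energies at B3LYP-D3/TZVP in the gas phase, each side as the set optimised it, each molecule on its own. Ours, on the set's geometries, are the bond orders (Wiberg, IAO basis) and the IAO charges, at B3LYP-D3(BJ)/def2-SVP. The set assigned the saddle point to this reaction with a trained classifier, and it reports no path followed from it at a DFT level.

How close has C4 come to C1 at the saddle point? The optimised structure has C1-C4 measuring 1.91 Å at the transition state. On that distance: the forecast of 2.20 Å for C1-C4 came out 0.29 Å too long. What of the carbon-carbon bond that has to go? The same structure shows C3-C4 measuring 1.66 Å. The forecast of 2.10 Å for C3-C4 came out 0.44 Å too long. The third distance to know is the one from C1 to oxygen, and the geometry has C1-O8 measuring 2.15 Å.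

Lengths alone do not tell how much bonding remains, which is a question for the bond orders. They come out as C1-C4 with a bond order of 0.47, C3-C4 with a bond order of 0.75 and C1-O8 with a bond order of 0.27. The bond to the departing carbonyl carbon appears as C3-O8 with a bond order of 1.26. How far has each bond come, as a share of its whole change? C1-O8 has made 75% of its change in bond order, and C1-C4 has made 44% of its change in bond order. C3-C4 has made 26% of its change in bond order. On these shares, the guess that the forming of C1-C4 would lag a little behind the breaking of C3-C4 does not hold. How evenly these shares are spread is expressed by a synchronicity of 0.73 at the transition state. The three forming and breaking bonds have made 48% of their change in bond order on average at the transition state. As to where the saddle point sits between the two sides, the blind forecast that the transition state would be central holds: this is a central transition state.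

Only the energies remain to be asked about. What does the fragmentation cost between reactant and products? The computed answer is a 19.7 kcal/mol reaction energy. For the way back the data set has a 69.7 kcal/mol reverse barrier above the separate products. And how high is the forward climb? The calculation finds a barrier of 89.4 kcal/mol above the reactant. Against that figure, the blind forecast of 60.0 kcal/mol for the barrier came out 29.4 kcal/mol too low.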